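Notes on this step, structures before numbers. In `c1ccc([C:5]2=[CH:8]C[CH:1]=[CH:2]2)cc1.FC[CH:4]=[O:9]>>FC[C@@H:4]1[C@H:8]2C[C@H:1]([CH:2]=[C:5]2c2ccccc2)[O:9]1` the phenyl group sits on C5, an inner carbon of the diene, and C5 is bonded to C8, one of the two diene ends. The other end, C1, bears a hydrogen and no substituent, and its inner neighbour C2 is also unsubstituted. A ring methylene joins C8 and C1. On the other partner, C4 is the carbonyl carbon, with the fluoromethyl group on it, and O9 is the carbonyl oxygen.

The step drawn here, read from left to right, is a hetero-Diels-Alder reaction of a diene with a heterodienophile.

Two bonds form: C8-C4 and C1-O9. So C8, the end next to the phenyl-bearing C5, takes the carbonyl carbon C4, and C1, the end bonded to C2, takes O9. C8-C5, C2-C1 and C4-O9 each drop to a single bond, and C5-C2 rises to a double bond. In the product the ring double bond is C5-C2, with the phenyl group on C5. At the saddle point the reacting atoms form a ring of six atoms, and the shape is endo.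

The saddle point and the minima on both sides were optimised at B3LYP-D3(BJ)/def2-SVP in the gas phase, and every other level here is a single point on those geometries. Open questions for this one saddle point: how high is the barrier at each level, what reaction energy does each level give, and how large is each shift?

Unless something else is named, barriers are counted from the separated molecules and given in electronic energy, in the gas phase, at B3LYP-D3(BJ)/def2-SVP. The reference figure for these notes is an 8.5 kcal/mol barrier at B3LYP-D3(BJ)/def2-SVP in the gas phase, in electronic energy, above the separated molecules. Taking the single points one at a time, the sequence opens with a 15.6 kcal/mol barrier at B3LYP/6-31G(d)//B3LYP-D3(BJ)/def2-SVP in the gas phase, in electronic energy, above the separated molecules. The next single point yields a 7.3 kcal/mol barrier at B3LYP-D3(BJ)/6-31G(d)//B3LYP-D3(BJ)/def2-SVP in the gas phase, in electronic energy, above the separated molecules. Third in line stands a 6.2 kcal/mol barrier at PBE0-D3(BJ)/def2-SVP//B3LYP-D3(BJ)/def2-SVP in the gas phase, in electronic energy, above the separated molecules. Two levels remain. One of them brings an 11.8 kcal/mol barrier at ωB97X-D/def2-SVP//B3LYP-D3(BJ)/def2-SVP in the gas phase, in electronic energy, above the separated molecules. The other brings a 14.2 kcal/mol barrier at ωB97X-D/6-311+G(d,p)//B3LYP-D3(BJ)/def2-SVP in the gas phase, in electronic energy, above the separated molecules.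

Now the two ends of the reaction, product against reactants. The reference value is a reaction energy of -17.2 kcal/mol at B3LYP-D3(BJ)/def2-SVP in the gas phase, in electronic energy, between the separate, relaxed molecules of the two sides. In the same sequence of levels, the single points open with a reaction energy of -10.3 kcal/mol at B3LYP/6-31G(d)//B3LYP-D3(BJ)/def2-SVP in the gas phase, in electronic energy, between the separate, relaxed molecules of the two sides. Next comes a reaction energy of -18.3 kcal/mol at B3LYP-D3(BJ)/6-31G(d)//B3LYP-D3(BJ)/def2-SVP in the gas phase, in electronic energy, between the separate, relaxed molecules of the two sides. Third stands a reaction energy of -25.3 kcal/mol at PBE0-D3(BJ)/def2-SVP//B3LYP-D3(BJ)/def2-SVP in the gas phase, in electronic energy, between the separate, relaxed molecules of the two sides. The remaining two are a reaction energy of -21.5 kcal/mol at ωB97X-D/def2-SVP//B3LYP-D3(BJ)/def2-SVP in the gas phase, in electronic energy, between the separate, relaxed molecules of the two sides and a reaction energy of -16.2 kcal/mol at ωB97X-D/6-311+G(d,p)//B3LYP-D3(BJ)/def2-SVP in the gas phase, in electronic energy, between the separate, relaxed molecules of the two sides.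

Last come the shifts of the barrier, level by level, in that same sequence. To begin with, set against B3LYP-D3(BJ)/def2-SVP, B3LYP/6-31G(d)//B3LYP-D3(BJ)/def2-SVP raises the barrier, counted from the separated molecules, by 7.1 kcal/mol; both barriers are in electronic energy in the gas phase. Next, set against B3LYP-D3(BJ)/def2-SVP, B3LYP-D3(BJ)/6-31G(d)//B3LYP-D3(BJ)/def2-SVP lowers the barrier, counted from the separated molecules, by 1.2 kcal/mol; both barriers are in electronic energy in the gas phase. For the third single point, set against B3LYP-D3(BJ)/def2-SVP, PBE0-D3(BJ)/def2-SVP//B3LYP-D3(BJ)/def2-SVP lowers the barrier, counted from the separated molecules, by 2.3 kcal/mol; both barriers are in electronic energy in the gas phase. For the fourth, set against B3LYP-D3(BJ)/def2-SVP, ωB97X-D/def2-SVP//B3LYP-D3(BJ)/def2-SVP raises the barrier, counted from the separated molecules, by 3.3 kcal/mol; both barriers are in electronic energy in the gas phase. And for the fifth, set against B3LYP-D3(BJ)/def2-SVP, ωB97X-D/6-311+G(d,p)//B3LYP-D3(BJ)/def2-SVP raises the barrier, counted from the separated molecules, by 5.7 kcal/mol; both barriers are in electronic energy in the gas phase.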